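Study note, the step to reason through: `c1c(=O)c(O)c(C)n(c1)CCNC(=O)c1cc2ccc(cc2oc1=O)OC[C:9]#[CH:2].C1CCCC(C1)[N:8]=[N+:4]=[N-:5]>>c1(C(=O)NCCn2ccc(c(c2C)O)=O)cc2c(oc1=O)cc(OC[c:9]1[cH:2][n:8]([n:4][n:5]1)C1CCCCC1)cc2`.

The forecaster's first thought was that the alkyne would be essentially unactivated. The forecaster was shown the drawings, the bonds that change, the method and the questions, but no number. It reasoned that the oxymethylene group would withdraw only weakly by induction and would not be conjugated with the triple bond. The forecaster judged the two ring systems at the other end of the substrate too remote to influence the alkyne electronically. It thought of the cyclohexyl azide as a plain alkyl azide. The forecaster concluded that nothing would lower the intrinsic cost of bending both the azide and the alkyne, and it argued that the large energy release of making the ring would not remove that cost. Weak contacts between the two partners should be partly lost in the tight, oriented arrangement at the transition state, and that loss would add somewhat to the barrier.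

Reading the drawing for myself: C2 is the terminal alkyne carbon and carries hydrogen, while C9 is the internal one and carries the methylene of the ether link. In the azide, N8 sits on the cyclohexyl ring, N4 is the central nitrogen and N5 is the far terminal one. In the product, C2-N8 and C9-N5 are new bonds and the triazole ring is closed.

The forecaster reasoned that C2 could approach freely because it carried only hydrogen. It thought that C9 would bond less readily because it was substituted. The forecaster expected the bond to the substituted nitrogen N8 to be more advanced than the bond to the terminal nitrogen N5. It concluded that C2-N8 would be the shorter of the two new bonds at the transition state, and it expected C9-N5 to be the longer.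

Now the calculation. Read left to right, the step is a cycloaddition of an azide to a terminal alkyne that gives the 1,4-triazole. Both energies and geometries were taken from OrbMol v2, a neural network potential. The potential aims to copy ωB97M-V/def2-TZVPD. A small network trained on like steps at the potential's target DFT level corrected geometries and energies alike. On energies, the zero is the complex of the two partners, with gas-phase electronic energy.

The step comes with a reaction energy of -74.7 kcal/mol from the first minimum to the last. The climb to the transition state comes out as a 21.4 kcal/mol barrier. The blind guess of 23.0 kcal/mol for the barrier turned out 1.6 kcal/mol too high. One conformer and arrangement of the partners was followed, and a lower one is not ruled out.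

Next, the bonds. GFN2-xTB supplied charges and Wiberg bond orders. The transition state has a bond order of 0.28 for C2-N8 in the transition state and a bond order of 0.24 for C9-N5. For the alkyne and azide bonds, the same structure has a bond order of 2.59 for C2-C9, a bond order of 1.48 for N8-N4 and a bond order of 2.09 for N4-N5.

The product has C2-N8 at 1.35 Å at the product end of the path and C9-N5 at 1.35 Å in the path's last minimum.

Now the geometry of the transition state, which has C2-N8 of length 2.08 Å at the saddle point. The forecast of 2.07 Å for C2-N8 proved 0.01 Å too short. The other new bond stands as C9-N5 at 2.22 Å at the transition state. The guess of 2.24 Å for C9-N5 came out 0.02 Å too long.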